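`Cc1cccc([C:6]#[N+:3][S-:1])c1.Cl[C:4]#[CH:5]`

How much does the group on C4 matter when this nitrile sulfide adds across a terminal alkyne, and what else changes from member to member along with the barrier?

Let us begin with the drawing, taking the chloro member as our model: `Cc1cccc([C:6]#[N+:3][S-:1])c1.Cl[C:4]#[CH:5]>>Cc1cccc(-[c:6]2[n:3][s:1][c:4](Cl)[cH:5]2)c1`. The dipole `Cc1cccc([C:6]#[N+:3][S-:1])c1` is the same in all four members. C6 carries a benzene ring with a methyl group on it, N3 bears a formal positive charge and S1 a formal negative charge. Its partner here is `[CH:5]#[C:4]Cl`, where chlorine sits on C4 and C5 bears a hydrogen. Two bonds form in every member, C6-C5 and S1-C4. The product `Cc1cccc(-c2cc(Cl)sn2)c1` holds a five-membered ring of sulfur, nitrogen and three carbons.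

Now compare the alkynes. The hydroxymethyl member uses `[CH:5]#[C:4]CO`, the methylthio member uses `[CH:5]#[C:4]SC`, and the methyl member uses `[CH:5]#[C:4]C`. The varied group always stands on C4, the carbon that S1 must reach, and C5 keeps its hydrogen throughout. You can sort the four into two pairs. In the chloro and methylthio members a heteroatom sits directly on C4, while in the hydroxymethyl and methyl members a carbon does.

What might one predict from these structures alone? The forecaster reasoned that a group making C4 electron-poor would help the sulfur terminus most. It expected that the inductive pull of chlorine would give the chloro member the lowest barrier. The forecaster judged that the large, polarizable sulfur of the methylthio group would soften the transition state and put that member second. The forecaster thought that the hydroxymethyl group would act as an alkyl group with a weak inductive pull, and that this pull would place it just below methyl. The forecaster assumed that a weak donor like methyl would activate the alkyne least and give the highest barrier.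

Now let us turn to the calculation. Unless something else is named, an energy here is an electronic energy at ωB97M-V/def2-TZVP on geometries from B3LYP-D3(BJ)/def2-SVP in the gas phase, and a barrier is counted from the separated molecules. The blind forecast that the barriers would rise in the order the chloro member, the methylthio member, the hydroxymethyl member and the methyl member does not hold: in rising order of the barrier in electronic energy above the separated molecules at ωB97M-V/def2-TZVP//B3LYP-D3(BJ)/def2-SVP in the gas phase: the hydroxymethyl member, 9.5 kcal/mol, and the methylthio member, 10.0 kcal/mol, about the same; the methyl member, 12.3 kcal/mol, and the chloro member, 12.4 kcal/mol, about the same. The four barriers span a range of 2.9 kcal/mol between the lowest and the highest value of the barrier in electronic energy above the separated molecules at ωB97M-V/def2-TZVP//B3LYP-D3(BJ)/def2-SVP in the gas phase in the series.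

Now the reaction energies. In rising order of the reaction energy in electronic energy between the separate, relaxed molecules of the two sides at ωB97M-V/def2-TZVP//B3LYP-D3(BJ)/def2-SVP in the gas phase: the chloro member, -90.1 kcal/mol; the hydroxymethyl member, -86.6 kcal/mol, and the methylthio member, -86.2 kcal/mol, about the same; the methyl member, -84.8 kcal/mol.

Does the reaction energy go along with the barrier here?

Among the four members, in two of the four pairs that differ in both, the lower barrier in electronic energy above the separated molecules at ωB97M-V/def2-TZVP//B3LYP-D3(BJ)/def2-SVP in the gas phase goes with the lower reaction energy between the separate, relaxed molecules of the two sides, in the other two with the higher: the two do not go one way together.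

Next, look at the two forming bonds in the optimised structures. In rising order of the length of C6-C5 at the transition state: the methyl member, 2.24 Å, and the methylthio member, 2.24 Å, and the hydroxymethyl member, 2.27 Å, about the same; the chloro member, 2.32 Å. In rising order of the length of S1-C4 at the transition state: the chloro member, 2.76 Å, and the hydroxymethyl member, 2.78 Å, about the same; the methyl member, 2.83 Å, and the methylthio member, 2.83 Å, about the same.

How far has each bond come by that point? The bond orders are of Wiberg's kind, in the IAO basis, at B3LYP-D3(BJ)/def2-SVP. C6-C5 and S1-C4 are about equally far along at the transition state of the chloro member. In figures, C6-C5 has covered 18% of the way to its product bond order at the transition state of the chloro member, and S1-C4 has covered 18% of the way to its product bond order. Moving through the other members, C6-C5 has covered 20% of the way to its product bond order at the transition state of the hydroxymethyl member, and S1-C4 has covered 17% of the way to its product bond order. Likewise, C6-C5 has covered 20% of the way to its product bond order at the transition state of the methylthio member, and S1-C4 has covered 16% of the way to its product bond order. Then, C6-C5 has covered 21% of the way to its product bond order at the transition state of the methyl member, and S1-C4 has covered 17% of the way to its product bond order. The transition state is early in all four members.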